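Two new bonds have to be made in `C1C[N+:2]([O-:6])=[CH:8]C1.c1cc(C[C:1]#[CH:5])co1>>c1cc(C[C:1]2=[CH:5][C@H:8]3CCC[N:2]3[O:6]2)co1`: C8-C5 and O6-C1. In the ring on the left, N2 carries O6 and is double-bonded to C8, with a positive formal charge on N2 and a negative one on O6. The partner ends in a carbon-carbon triple bond, C5-C1: C5 carries a hydrogen, and C1 carries the methylene group that links it to the furan ring. In the product, C8-N2 drops to a single bond and C5-C1 is drawn double. The atoms C1, C5, C8, N2 and O6 make up a new five-membered ring, which shares C8-N2 with the old one.

The step drawn here, read from left to right, is a 1,3-dipolar cycloaddition of a nitrone to an alkyne.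

Which number is meant by "the barrier" of this saddle point? How high does it stand, and how far does that figure move when the energy on the same geometries comes from another level?

Throughout this discussion, the level is ωB97M-V/def2-TZVP//B3LYP-D3(BJ)/def2-SVP in the gas phase, the energies are given in electronic energy and a barrier is counted from the separated molecules, unless something else is named. On that footing, the calculation arrives at a barrier that comes to 10.8 kcal/mol in electronic energy above the separated molecules at ωB97M-V/def2-TZVP//B3LYP-D3(BJ)/def2-SVP in the gas phase.

Now the same structures, with their energies taken from the other levels. On the geometries optimised at B3LYP-D3(BJ)/def2-SVP, the saddle point's and those of the minima on both sides, the barrier in electronic energy above the separated molecules in the gas phase comes to 5.4 kcal/mol at B3LYP-D3(BJ)/def2-SVP, 7.2 kcal/mol at M06-2X/6-31G(d), 9.1 kcal/mol at PBE0-D3(BJ)/def2-TZVP and 10.8 kcal/mol at ωB97M-V/def2-TZVP.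

How far do the two intermediate entries stand from the value of the level that supplied the geometries? With B3LYP-D3(BJ)/def2-SVP as the reference, M06-2X/6-31G(d)//B3LYP-D3(BJ)/def2-SVP gives a barrier, counted from the separated molecules, that is 1.8 kcal/mol higher, in electronic energy in the gas phase. For the remaining functional, with B3LYP-D3(BJ)/def2-SVP as the reference, PBE0-D3(BJ)/def2-TZVP//B3LYP-D3(BJ)/def2-SVP gives a barrier, counted from the separated molecules, that is 3.7 kcal/mol higher, in electronic energy in the gas phase.

Where does the step lead? The path ends at the fused bicyclic product `C1=C(Cc2ccoc2)ON2CCC[C@H]12`.

The calculation finds a reaction energy of -39.0 kcal/mol in electronic energy between the minima at the two ends of the path at B3LYP-D3(BJ)/def2-SVP in the gas phase.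

It also gives a reaction energy of -42.5 kcal/mol in electronic energy between the minima at the two ends of the path at ωB97M-V/def2-TZVP//B3LYP-D3(BJ)/def2-SVP in the gas phase.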